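`COC(=O)O[C:2]1=[C:9](C(=O)OC)[C:10](=[O:6])[C:1](=[O:7])[O:8]1`

O8-C1 and C1-C10 are the two bonds that have to break in `COC(=O)O[C:2]1=[C:9](C(=O)OC)[C:10](=[O:6])[C:1](=[O:7])[O:8]1>>COC(=O)O[C:2]([C:9](C(=O)OC)=[C:10]=[O:6])=[O:8].[C-:1]#[O+:7]`, and no bond between separate fragments has to be made. The step drawn here, read from left to right, is a loss of carbon monoxide from a furan-2,3-dione to an alpha-oxoketene.

What is the reactant? It is `COC(=O)O[C:2]1=[C:9](C(=O)OC)[C:10](=[O:6])[C:1](=[O:7])[O:8]1`, a five-membered ring with one oxygen atom, O8. Read round the ring, O8 is joined to C2, C2 is double-bonded to C9, C9 is joined to C10, C10 is joined to C1, and C1 closes the ring at O8. C10 is a carbonyl carbon with a double bond to O6, and C1 is a second carbonyl carbon with a double bond to O7, so the two carbonyl groups stand side by side in the ring.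

What sits on the other two ring carbons? C2 bears a methyl carbonate group, attached through one of its oxygen atoms. C9 bears a methyl ester group, attached through the ester carbon.

Which atoms leave? Both breaking bonds end at C1. C1 departs with O7 as carbon monoxide, `[C-:1]#[O+:7]`, and C1-O7 becomes a triple bond.

What is new in the remaining fragment? It is the open chain `COC(=O)O[C:2](=[O:8])[C:9](=[C:10]=[O:6])C(=O)OC`, which has no ring. O8-C2 rises to a double bond, C9-C2 drops to a single bond, and C10-C9 rises to a double bond. C9 now belongs to a ketene unit with C10 and O6, and C2 is a carbonyl carbon bearing the carbonate oxygen.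

In this class one molecule passes through the saddle point; level, geometries and harmonic frequencies: B3LYP-D3(BJ)/def2-SVP; an ideal gas, 298.15 K, 1 atm; barriers count from the reactant at its lowest located minimum. The Gibbs free energy of activation is the electronic barrier plus the changes in zero-point energy and thermal enthalpy, plus the entropy term, which is minus the temperature times the change in entropy. The electronic barrier of this step, 22.4 kcal/mol, becomes 19.0 kcal/mol in free energy: the correction amounts to -3.4 kcal/mol. -1.4 kcal/mol is the entropy term by itself: translation and nearly all rotation of the single molecule carry through to the saddle point unchanged. Counted over 337 of the class's steps, the correction has a median of -4.1 kcal/mol; the middle four fifths reach from -4.5 kcal/mol to -3.2 kcal/mol; the step told here lies inside that range. For a further step of the class: its electronic barrier less 4.1 kcal/mol, margin 0.9 kcal/mol: enough in at least four of five counted steps. What the median correction gives here, 18.3 kcal/mol, misses the computed 19.0 kcal/mol by 0.7 kcal/mol: inside the margin.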